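In `O[C@@H]1[C@H:7]([OH:4])[C@@H:6]1[CH3:8]>>O[C@H]([CH:7]=[O:4])[CH:6]=[CH2:8].[H][H]`, C6 and C7 are neighbours in a cyclopropane ring: C7 bears the hydroxyl group O4-H4 and one hydrogen, and C6 bears the methyl carbon C8 and one hydrogen. In this step a hydrogen-hydrogen bond forms, a carbon-carbon bond breaks, a carbon-hydrogen bond breaks, a hydrogen-oxygen bond breaks, a carbon-carbon single bond becomes a double bond and a carbon-oxygen single bond becomes a double bond; the steps of its class, steps that start from one molecule, taken from two public data sets and computed anew, all share this pattern of bonds between the same elements. Of a structure only the changing bonds, and which of them have an atom in common, decide on membership; 8 non-hydrogen atoms is the largest member's size. The reactant is a cyclopropane diol and carries no formal charge. Its third ring carbon, unlabelled and joined to both C6 and C7, holds the second hydroxyl group and one hydrogen. C8 holds three hydrogens, and H8 is one of them. The two hydrogens that are lost, H8 on C8 and H4 on O4, stand at the two ends of the chain of C8, C6, C7 and O4. C6-C7 breaks, and the ring opens. C8-H8 breaks, O4-H4 breaks, and H8-H4 forms as the new bond of dihydrogen, the second product. C8-C6 rises to a double bond, and C7-O4 rises to a double bond. At the saddle point the reacting atoms H8, H4, O4, C7, C6 and C8 form a ring of six atoms. The organic product, `[CH2:8]=[CH:6][C@H](O)[CH:7]=[O:4]`, is an open chain of four carbons: C6 now bears one hydrogen and C8 two, a vinyl group, while C7 bears one hydrogen and O4, an aldehyde group. The two barriers are taken from the minimum at the reactant end of the path; one level serves throughout, B3LYP-D3(BJ)/def2-SVP, for geometries and harmonic frequencies too; free energies are for an ideal gas at 1 atm, 298.15 K; in this class one molecule passes through the saddle point. To reach a free energy of activation the electronic barrier is corrected for zero-point energy, for thermal enthalpy and, through minus the temperature times its change, for entropy. This step has an electronic barrier of 51.8 kcal/mol; in free energy it stands at 47.1 kcal/mol: a correction of -4.7 kcal/mol. 41 steps of the class are counted: their median correction is -7.5 kcal/mol, and four of five run from -8.7 kcal/mol to -5.5 kcal/mol; this step's correction lies over that range. With 7.5 kcal/mol taken off, the electronic barrier met the barrier in free energy within 2.0 kcal/mol in at least four of five counted steps; the same serves for a further step of the class. 51.8 kcal/mol less 7.5 kcal/mol leaves 44.3 kcal/mol; computed: 47.1 kcal/mol; the gap, 2.8 kcal/mol, lies outside the margin.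

How often such an estimate holds was counted on some computed cases of the class; for further cases it may hold less often.

On the same geometries the more reliable ωB97M-V/def2-TZVP gives this step an electronic barrier of 59.3 kcal/mol.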